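The case under discussion is drawn as `CC[C@H:7](C(C)C)[C:3](=O)[CH:1]=[N+:6]=[N-:2]>>CC[C@H:7](C(C)C)[CH:1]=[C:3]=O.[N:6]#[N:2]`. Next to the carbonyl carbon C3 stands C7, a saturated stereocentre that carries one hydrogen, an ethyl group and an isopropyl group. On the other side of C3 stands C1, which carries one hydrogen and the diazo group, with N6 as the inner nitrogen, formally positive, and N2 as the terminal nitrogen, formally negative. The reactant is an open-chain ketone with this branched alkyl group on one side of its carbonyl carbon and the diazo-bearing carbon on the other. The products are a ketene and dinitrogen. In the reaction as drawn, the branched alkyl group moves from one carbon to its neighbour: C7-C3 breaks and C7-C1 forms. C1-N6 breaks in the same step, releasing N6 and N2 as a neutral molecule in which N6-N2 rises to a triple bond. In the ketene, C3-C1 rises to a double bond; C1 now bears C7, and C3 stands doubly bound between C1 and its oxygen.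

We have computed 47 reactions of this reaction's class ourselves and counted them into a card (the numbers of one class's reactions, counted together); as drawn, each of them is a Wolff rearrangement; they all start from a diazoketone whose carbonyl carbon is bound to a CH2 group or a saturated CH group. The level is ωB97M-V/def2-TZVP//B3LYP-D3(BJ)/def2-SVP in the gas phase, the energies are electronic, and a barrier counts from the minimum at the reactant end of the path. From 32.7 kcal/mol to 37.0 kcal/mol run the middle eight tenths of the card's barriers; the median of all is 33.9 kcal/mol. For a member left out, the estimate by the others' median lies 1.4 kcal/mol from its calculated barrier on the mean; it comes within two kcal/mol for 81% of the members. The estimate for this reaction is 33.9 kcal/mol: the median of the members beside it. This reaction's barrier from the calculation itself is 33.6 kcal/mol. Held against the range that eight in ten of the card's barriers fill, this barrier lies inside it. By 0.3 kcal/mol the estimate is too high: a miss smaller than the card's mean error, 1.4 kcal/mol. At the saddle point, for C7-C1 eight of ten of the card's reactions have 2.21 Å to 2.28 Å, the card estimates 2.24 Å, and the calculation gives 2.25 Å; for C7-C3 eight of ten of the card's reactions have 1.59 Å to 1.66 Å, the card estimates 1.61 Å, and the calculation gives 1.61 Å; for C1-N6 eight of ten of the card's reactions have 2.09 Å to 2.22 Å, the card estimates 2.16 Å, and the calculation gives 2.09 Å.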